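`C=[CH:7][C:5](N)=O.N[NH:2]N`

H2-C7 forms and N2-C5 forms, while N2-H2 breaks and C5-C7 breaks, in this reaction: `C=[CH:7][C:5](N)=O.N[NH:2]N>>C=[CH2:7].N[C:5](=O)[N:2](N)N`. The class of this step gathers steps that start from two molecules, drawn from a public data set and recomputed at one level, in each of which, as here, a carbon-hydrogen bond forms, a carbon-nitrogen bond forms, a carbon-carbon bond breaks and a hydrogen-nitrogen bond breaks. For the class it counts which bonds change and which of them share an atom, nothing else in the molecules; no member has more than 10 non-hydrogen atoms.

What are the two molecules you start from? The one on the left is acrylamide. C5 is its carbonyl carbon, and it bears a doubly bonded oxygen, an amino group and C7. C7 is the inner carbon of the vinyl group: it has a double bond to a methylene end and carries one hydrogen of its own. The partner is triazane, a chain of three nitrogens. N2 is the middle one, and it bears two amino groups and H2. Neither molecule carries a formal charge. What kind of bonds have to go? C5-C7 is a single bond as drawn, and so is N2-H2. Now follow the hydrogen: N2-H2 breaks and H2-C7 forms. And the carbonyl carbon? C5-C7 breaks and N2-C5 forms. At the saddle point the reacting atoms C5, C7, H2 and N2 form a ring of four atoms. What is new in the products? C7 now bears the former H2, which gives ethene, and C5 now bears N2, which gives a urea with two amino groups on N2.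

In this class two molecules meet at the saddle point; its barriers here are measured from the separated molecules, at B3LYP-D3(BJ)/def2-SVP, gas phase, on that level's own geometries and harmonic frequencies. To the electronic barrier is added the change in zero-point energy, the energy that a molecule's vibrations keep even at absolute zero. This step has an electronic barrier of 60.8 kcal/mol; with zero-point energy it stands at 57.8 kcal/mol: a correction of -3.0 kcal/mol. Counted over 88 of the class's steps, the correction has a median of -1.9 kcal/mol; the middle four fifths reach from -2.9 kcal/mol to -0.5 kcal/mol; the step told here lies under that range. With only the electronic barrier of a further step in hand: take off 1.9 kcal/mol, keep 1.4 kcal/mol as margin; at least four of five counted steps lay inside. What the median correction gives here, 58.9 kcal/mol, misses the computed 57.8 kcal/mol by 1.1 kcal/mol: inside the margin; the margin is the longer of that range's two sides from the median, so a step beyond the end nearer the median can still lie inside it. This step's electronic barrier is better taken from ωB97M-V/def2-TZVP, which on the same geometries gives 69.6 kcal/mol.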